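`Clc1ccc([N:4]=[N+:3]=[N-:7])cc1.FC(F)(F)C[C:5]#[CH:8]`

Let us start with what the board shows, atom by atom. In the azide, N4 carries the aromatic ring, and a chlorine stands on that ring at the position opposite N4. Next to N4 sits N3, the central nitrogen, with the formal positive charge, and beyond it N7, the terminal nitrogen, with the formal negative charge. In the alkyne, C5 carries a methylene group, and that methylene group carries the trifluoromethyl group. C8 is the terminal carbon and bears one hydrogen.

The reaction as drawn is `Clc1ccc([N:4]=[N+:3]=[N-:7])cc1.FC(F)(F)C[C:5]#[CH:8]>>FC(F)(F)C[c:5]1[n:4](-c2ccc(Cl)cc2)[n:3][n:7][cH:8]1`.

As drawn, from left to right, this step is a 1,3-dipolar cycloaddition of an azide to an alkyne.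

Reading the labels across the arrow, we see two new bonds: N4-C5 and N7-C8. The ring in the drawn product holds five atoms, three nitrogens and two carbons. N4 keeps the aromatic ring, C5 keeps the methylene group, and the two stand on neighbouring ring atoms. C8 keeps its hydrogen, and N3 has no bond to carbon on either side of the arrow. C5-C8, drawn as a triple bond on the left, is a ring bond on the right, and N3-N4 and N3-N7, drawn as double bonds on the left, are ring bonds as well.

Now we walk along the path, and we need our conventions on the board. The setting, unless another is named: electronic energy, B3LYP-D3(BJ)/def2-SVP, the gas phase, with a barrier measured from the complex of the two partners. By bond order is meant the Wiberg bond order in the IAO basis.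

We put our attention on the pairs N4 and C5, N7 and C8. At 1% of the stretch of the path in which the bonds change, the electronic energy at B3LYP-D3(BJ)/def2-SVP in the gas phase is 13.6 kcal/mol above the complex of the two partners, with N4-C5 at 2.50 Å (bond order 0.07), N7-C8 at 2.48 Å (0.07).

Where does the transition state lie? The transition state is reached at 30% of the stretch of the path in which the bonds change.

And how high is the climb to it? The calculation gives a barrier that comes to 20.2 kcal/mol in electronic energy above the complex of the two partners at B3LYP-D3(BJ)/def2-SVP in the gas phase. Beside it stands a barrier that comes to 24.7 kcal/mol in electronic energy above the complex of the two partners at ωB97M-V/def2-TZVP//B3LYP-D3(BJ)/def2-SVP in the gas phase.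

How far have the two forming bonds come at the transition state? The two forming bonds have made 23% of their change in bond order at the transition state, on average: by that measure (under 40% early, over 60% late) it is early; where it lies on the way, in per cent of the stretch, is another measure. Along the path the bonds change in one stage.

We go on along the path and look at the same two pairs, N4 and C5, N7 and C8, once more. At 98% of the stretch of the path in which the bonds change, the electronic energy at B3LYP-D3(BJ)/def2-SVP in the gas phase is 45.0 kcal/mol below the complex of the two partners, with N4-C5 at 1.48 Å (bond order 1.14), N7-C8 at 1.38 Å (1.28).

From the point at 98% of that stretch the energy has 18.6 kcal/mol yet to fall to the minimum at the product end of the path. The path as a whole has a -63.6 kcal/mol reaction energy in electronic energy between the minima at the two ends of the path at B3LYP-D3(BJ)/def2-SVP in the gas phase.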